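On the left of the step stands `N#Cc1cccc([N:4]=[N+:5]=[N-:7])c1`, an aryl azide: a benzene ring bearing the azide group through N4, with a cyano group meta to it. Its partner is `NC(=O)[CH:9]=[CH2:1]`, acrylamide, whose double bond C9-C1 has a carboxamide group on C9 and only hydrogens on C1. On the right stands a single molecule, `N#Cc1cccc([N:4]2[N:5]=[N:7][CH2:1][C@H:9]2C(N)=O)c1`. The step drawn here, read from left to right, is a 1,3-dipolar cycloaddition of an azide to an alkene. The three nitrogens of the azide are bonded in the sequence N4, N5, N7. N5 is drawn with a formal positive charge and N7 with a formal negative charge. N4 bears the aryl ring, and N7 is the terminal nitrogen, with no substituent. Two bonds form: N4-C9 and N7-C1. The nitrogen that bears the aryl ring is joined to the carbon that bears the carboxamide group, and the terminal nitrogen is joined to the methylene carbon. The new ring has five atoms: N4, N5, N7, C1 and C9. No bond between two atoms is gone on the product side. N4-N5, double in the azide, drops to a single bond. C9-C1, double in the alkene, drops to a single bond. The ring of the product has its one double bond between N5 and N7, and the product is drawn with no formal charges. N4 is bonded to N5, C9 and the aryl ring. C9 is a stereocentre, drawn with one configuration, and bears a hydrogen and the carboxamide group besides its two ring bonds. Each reaction energy is taken between the separate, relaxed molecules of the two sides; both levels are run on one set of geometries, from B3LYP-D3(BJ)/def2-SVP; electronic energies in the gas phase are used throughout. At B3LYP-D3(BJ)/def2-SVP this step's reaction energy is -29.2 kcal/mol; at ωB97M-V/def2-TZVP it is -31.5 kcal/mol: a shift of -2.3 kcal/mol. In this class, with 636 steps counted, the median shift is -2.8 kcal/mol, with eight of ten between -3.9 kcal/mol and -1.6 kcal/mol; among those counted, this step lies inside that span. With a further step of this class in hand, the reaction energy at ωB97M-V/def2-TZVP is estimated as the one at B3LYP-D3(BJ)/def2-SVP less 2.8 kcal/mol; 1.2 kcal/mol is the margin, that span's farthest reach from its median; the margin is on the shift between the two levels alone, not on how accurate either level is. For this step the rule yields -29.2 kcal/mol less 2.8 kcal/mol, that is -32.0 kcal/mol, where ωB97M-V/def2-TZVP gives -31.5 kcal/mol; the two values lie 0.5 kcal/mol apart, inside the margin.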